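`[CH2:6]=[O+:7][O-:2].C[C:8](C)=[CH:3]C=O`

The bonds C6-C8 and O2-C3 have to be made in `[CH2:6]=[O+:7][O-:2].C[C:8](C)=[CH:3]C=O>>C[C:8]1(C)[CH2:6][O:7][O:2][C@@H:3]1C=O`.

As drawn, from left to right, this step is a 1,3-dipolar cycloaddition of a carbonyl oxide to an alkene.

Does any bond have to break? The drawing shows no pair of atoms coming apart. C6-O7 drops to a single bond, and C8-C3 drops to a single bond.

What stands on the left side? There are two molecules. The carbonyl oxide `[CH2:6]=[O+:7][O-:2]` is a chain of three atoms, C6, O7 and O2, with a positive formal charge on O7 and a negative one on O2. The alkene `C[C:8](C)=[CH:3]C=O` has its double bond between C8 and C3, with two methyl groups on C8 and a formyl group on C3.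

What stands on the right side? There is one molecule, `C[C:8]1(C)[CH2:6][O:7][O:2][C@@H:3]1C=O`, a five-membered ring of C8, C6, O7, O2 and C3. It carries no formal charges, and C3 is drawn as a stereocentre.

Each reaction energy is the difference between the separate, relaxed molecules of the two sides: what the product side has, less what the reactant side has; energies, geometries and harmonic frequencies alike come from B3LYP-D3(BJ)/def2-SVP, gas phase; throughout this class two molecules become one.

For this step the calculation gives a reaction energy of -59.7 kcal/mol in electronic energy and of -54.8 kcal/mol with zero-point energy: its correction is +4.9 kcal/mol.

Joining two molecules into one turns part of their free motion into vibrations; each vibration holds zero-point energy even at absolute zero, and the product side carries more of that energy.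

Over 22,029 computed steps of every class in which two molecules become one (up to 28 non-hydrogen atoms), the median of the corrections is +4.5 kcal/mol and four in five fall between +3.4 kcal/mol and +5.6 kcal/mol; so a step of no known class is estimated by its electronic reaction energy plus 4.5 kcal/mol, with 1.1 kcal/mol as the margin. That count is mostly of cycloadditions, though, and a whole class of any kind can lie outside its margin.

Set apart as this class, 241 counted steps show a median correction of +5.1 kcal/mol, with +4.5 kcal/mol to +5.5 kcal/mol for four in five; the step told here stands inside that range.

The finer rule puts the reaction energy with zero-point energy of a further step of the class at its electronic reaction energy plus 5.1 kcal/mol, margin 0.6 kcal/mol, as far as that range reaches from the median; neither margin says how accurate a reaction energy is at this level: each measures the spread of the correction.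

On this step the coarser rule gives -55.2 kcal/mol against -54.8 kcal/mol computed: 0.4 kcal/mol apart, inside the coarser rule's margin of 1.1 kcal/mol.

By the class's median, -59.7 kcal/mol plus 5.1 kcal/mol, the estimate for this step is -54.6 kcal/mol: a gap of 0.2 kcal/mol to the computed -54.8 kcal/mol, inside the class's margin of 0.6 kcal/mol; of the two the class's rule lands nearer.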